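`C[C:5]1(/[C:2](N)=[O+:6]\[O-:1])C[CH2:9]1`

Let us draw the ring of atoms in which the bonds change: O1, O6, C2, C5 and C9, five reacting atoms in a ring at the saddle point. We write the starting structure `C[C:5]1(/[C:2](N)=[O+:6]\[O-:1])C[CH2:9]1` on the left of the board. C5 is a ring carbon of the cyclopropane, it carries a methyl group, and it is joined to C2. C2 bears the amino group and is drawn with a double bond to O6. O6 has the formal positive charge, and O1, attached to O6, has the formal negative charge. C9 is one of the two methylene carbons of the three-membered ring.

On the right we write `C[C:5]1=[C:2](N)[O:6][O:1][CH2:9]C1`. Reading across, C9-O1 forms and C9-C5 breaks. C2-C5 rises to a double bond, and C2-O6 drops to a single bond. The three-membered ring is gone, and the product is a six-membered ring that holds the two oxygen atoms side by side, with both formal charges gone as well.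

Now the questions we put to the calculation. How high is the barrier for this step? And how much does that number move when we keep the structures and change only the level of theory?

Before any energy goes on the board we fix our convention: what follows is electronic energy at B3LYP-D3(BJ)/def2-SVP in the gas phase wherever nothing else is named, with each barrier counted from the minimum at the reactant end of the path.

We take the levels in the order of their names, and the calculation gives us the barriers in one line: keeping the structures of the saddle point and of the minima on both sides as B3LYP-D3(BJ)/def2-SVP gave them, the barrier in electronic energy above the minimum at the reactant end of the path in the gas phase is 30.5 kcal/mol at B3LYP-D3(BJ)/def2-SVP, 30.9 kcal/mol at B3LYP/def2-SVP, 39.0 kcal/mol at M06-2X/def2-TZVP and 36.1 kcal/mol at ωB97M-V/def2-TZVP.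

The reaction energies get their own corner of the board. At the geometry's own level the calculation gives a -31.1 kcal/mol reaction energy in electronic energy between the minima at the two ends of the path at B3LYP-D3(BJ)/def2-SVP in the gas phase. Next to it we write a -31.6 kcal/mol reaction energy in electronic energy between the minima at the two ends of the path at B3LYP/def2-SVP//B3LYP-D3(BJ)/def2-SVP in the gas phase. The third entry from the calculation is a -29.2 kcal/mol reaction energy in electronic energy between the minima at the two ends of the path at M06-2X/def2-TZVP//B3LYP-D3(BJ)/def2-SVP in the gas phase. The fourth entry is a -30.0 kcal/mol reaction energy in electronic energy between the minima at the two ends of the path at ωB97M-V/def2-TZVP//B3LYP-D3(BJ)/def2-SVP in the gas phase.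

Now we come back to the barrier and go through the shifts against the geometry's own level, in the same order of levels. According to the calculation, in electronic energy in the gas phase, the change from B3LYP-D3(BJ)/def2-SVP to B3LYP/def2-SVP//B3LYP-D3(BJ)/def2-SVP moves the barrier, counted from the minimum at the reactant end of the path, by 0.3 kcal/mol, which counts as about the same. For the next level we find that in electronic energy in the gas phase, the change from B3LYP-D3(BJ)/def2-SVP to M06-2X/def2-TZVP//B3LYP-D3(BJ)/def2-SVP raises the barrier, counted from the minimum at the reactant end of the path, by 8.5 kcal/mol. And for the remaining level on our board, in electronic energy in the gas phase, the change from B3LYP-D3(BJ)/def2-SVP to ωB97M-V/def2-TZVP//B3LYP-D3(BJ)/def2-SVP raises the barrier, counted from the minimum at the reactant end of the path, by 5.6 kcal/mol.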